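`N#Cc1cccc([CH2:6]/[CH:3]=[CH:1]\[CH:11]=[CH:5]/[CH:4]=[CH2:10])c1>>N#Cc1cccc(/[CH:6]=[CH:3]/[CH:1]=[CH:11]\[CH:5]=[CH:4]/[CH3:10])c1`

`C1CC([CH2:6]/[CH:3]=[CH:1]\[CH:11]=[CH:5]/[CH:4]=[CH2:10])C1>>C1CC(/[CH:6]=[CH:3]/[CH:1]=[CH:11]\[CH:5]=[CH:4]/[CH3:10])C1`

The two reactions shown share their class: either one, taken from left to right as drawn, is a [1,7]-sigmatropic hydrogen shift.

Same in both: an open chain of seven carbons, running C6, C3, C1, C11, C5, C4, C10, with the same labels in the 3-cyanophenyl member and the cyclobutyl member. Left-hand side of either reaction: C6 is a saturated carbon carrying H6, a second hydrogen and the varied group, and it is joined to C3 by a single bond. The chain has its double bonds at C3-C1, C11-C5 and C4-C10, and C10 is a terminal methylene. Right-hand side: C10 is a terminal methyl carbon carrying the former H6, and C6 is an alkene carbon carrying one hydrogen and the varied group.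

What changes, for both members alike: H6-C10 forms and H6-C6 breaks. C6-C3, C1-C11 and C5-C4 each rise to a double bond. C3-C1, C11-C5 and C4-C10 each drop to a single bond.

The one group changed is the one on C6. In the 3-cyanophenyl member it is a benzene ring bonded to C6 through a ring carbon, and the cyano group stands on the ring with one ring carbon between it and that attachment point. In the cyclobutyl member it is a four-membered carbon ring, bonded to C6 through one of its ring carbons. On each side of each reaction the group stands directly on C6, an atom whose bonds change.

Neither the kind of energy nor the medium changes: each number is an electronic reaction energy in the gas phase; both reaction energies are defined alike: the difference between the reactant and the product, each at its lowest located minimum, with the left-hand side subtracted; lower means more negative or less positive, and a lower member is named only where the two differ by more than 1.0 kcal/mol; reactants and products keep the structures optimised at B3LYP-D3(BJ)/def2-SVP, at whichever level their energy is computed.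

Taken at B3LYP-D3(BJ)/def2-SVP, the reaction energy is -7.5 kcal/mol in the 3-cyanophenyl member's case and -3.4 kcal/mol in the cyclobutyl member's; the two differ by 4.1 kcal/mol, with the 3-cyanophenyl member the lower.

For the reaction energy at ωB97M-V/def2-TZVP the calculation returns -4.5 kcal/mol for the 3-cyanophenyl member and -2.7 kcal/mol for the cyclobutyl member, so that the 3-cyanophenyl member lies 1.8 kcal/mol lower.

Run the cyclobutyl member's reaction forwards and the 3-cyanophenyl member's backwards, on paper: the energy of that exchange is the cyclobutyl member's reaction energy less the 3-cyanophenyl member's.

On going from B3LYP-D3(BJ)/def2-SVP to ωB97M-V/def2-TZVP the reaction energy of the 3-cyanophenyl member shifts by +3.0 kcal/mol, the one of the cyclobutyl member by +0.7 kcal/mol; the difference was +4.1 kcal/mol and becomes +1.8 kcal/mol: a change of 2.3 kcal/mol.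

For this class the count runs over 164 pairs, which draw on 66 reactions: signs aside, the median is 0.7 kcal/mol for a reaction energy's shift and 1.2 kcal/mol for a difference's change, and 2.3 kcal/mol bounds the change in eight pairs out of ten; a lower member is named at B3LYP-D3(BJ)/def2-SVP in 96 pairs; at ωB97M-V/def2-TZVP that member stays lower in 80, gives way in none, and the call is too close in 16; this pair is part of that count.

On a further pair from this class, the difference at B3LYP-D3(BJ)/def2-SVP is kept as the estimate at ωB97M-V/def2-TZVP, with 2.3 kcal/mol either way covering eight cases out of ten; of the 96 ranked pairs the ranking survives in 80; in this class one reaction energy alone shifts no more than a difference changes: 0.7 kcal/mol against 1.2 kcal/mol in the median; the 2.3 kcal/mol reflects how the differences scatter, not how accurate either level is.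

The rule, applied to this pair, misses by 2.3 kcal/mol, within the 2.3 kcal/mol allowed; the 3-cyanophenyl member stays the lower member, at B3LYP-D3(BJ)/def2-SVP and at ωB97M-V/def2-TZVP.

How often such an estimate holds was counted on some computed cases of the class; for further cases it may hold less often.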